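In the step `C[Si-:5](C)[S@@H+:2]Cc1ccccc1F>>C[SiH:5](C)[S:2]Cc1ccccc1F`, which bonds change between which atoms, and what margin does the barrier of this step leave for a further step of its class? Si5-H2 has to form and S2-H2 has to break. As drawn, from left to right, this step is a shift of a hydrogen from sulfur to silicon in the Lewis adduct of a silylene with a single thiol molecule, the second half of the insertion into the S-H bond, computed in the gas phase. In the reactant `C[Si-:5](C)[SH+:2]Cc1ccccc1F`, Si5 and S2 are joined by one bond. Si5 bears two methyl groups besides S2, carries the formal negative charge and has no hydrogen. S2 carries the formal positive charge and has three bonds: to Si5, to H2 and to a methylene carbon. That methylene carbon links S2 to a benzene ring, and the ring has a fluorine on the carbon next to the one that bears the methylene group. The two formal charges stand on neighbouring atoms, so H2 passes between two atoms that are joined to each other. In the product `C[SiH:5](C)[S:2]Cc1ccccc1F` the new bond is Si5-H2: Si5 now has four bonds and no charge, and S2 has two bonds, to Si5 and to the methylene carbon, and no charge. The two barriers told here count from the reactant at its lowest located minimum; in this class one molecule passes through the saddle point; all at B3LYP-D3(BJ)/def2-SVP, geometries and harmonic frequencies too, as an ideal gas at 298.15 K and 1 atm. From electronic to Gibbs free energy a barrier adds three changes: zero-point energy, thermal enthalpy, and entropy times minus the temperature. -2.2 kcal/mol: that is the correction of this step, whose barrier is 10.7 kcal/mol in electronic energy and 8.5 kcal/mol in free energy. Over 141 counted steps of the class: a median correction of -2.2 kcal/mol, -2.8 kcal/mol to -1.7 kcal/mol for four in five; this step's correction lies inside that range. The rule to carry over: electronic barrier less 2.2 kcal/mol gives the barrier in free energy, within 0.6 kcal/mol for at least four in five counted steps. Here: 10.7 kcal/mol less 2.2 kcal/mol leaves 8.5 kcal/mol, against 8.5 kcal/mol computed: 0.0 kcal/mol apart, inside the margin.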